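Problem. For the step `C[CH2:5][NH:6][C:4](C)(C)[O:3]N>>C[C:4](C)=[NH:6].C[CH2:5][O:3]N`, give the barrier and the reaction energy. The convention is this: unless something else is named, an energy here is an electronic energy at B3LYP-D3/TZVP in the gas phase, and a barrier is counted from the reactant as the data set optimised it on its own. The saddle point and the energies, at B3LYP-D3/TZVP, come from the RGD1 data set, which assigned the saddle point to this reaction with a trained classifier and reports no path followed from it at a DFT level; ours, on the data set's geometries, are the bond orders and charges, at B3LYP-D3(BJ)/def2-SVP.

Solution. Begin with what the drawn structures show. The reactant `C[CH2:5][NH:6][C:4](C)(C)[O:3]N` is a single molecule in which C4 carries two methyl groups, the nitrogen N6 and the oxygen O3. N6 carries the ethyl group through C5, and O3 carries an amino group. On the product side stand two molecules, `C[C:4](C)=[NH:6]` and `C[CH2:5][O:3]N`. In the products the ethyl carbon sits on the oxygen. So C5-O3 forms, C5-N6 breaks and O3-C4 breaks, while C4-N6 rises to a double bond. The four reacting atoms C5, N6, C4 and O3 are each joined to the next by one of these bonds, so the transition state contains a ring of four atoms.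

How high should such a barrier be? The forecaster reasoned that a saturated carbon handed over inside a four-membered ring would be costly, since that carbon would have to be partly bonded to both heteroatoms at once with poor overlap. It thought that the lone pair on N6 would help by pushing toward C4 as the oxygen leaves, and that the two methyl groups on C4 would stabilise positive charge there. The forecaster concluded that the barrier would be high, of the size it thought typical for carbon shifts through such a ring.

For this case the calculation gives an 80.6 kcal/mol barrier in electronic energy at B3LYP-D3/TZVP in the gas phase (above the reactant as the data set optimised it on its own). On the barrier: the blind forecast of 44.0 kcal/mol for the barrier in electronic energy at B3LYP-D3/TZVP in the gas phase (above the reactant as the data set optimised it on its own) was 36.6 kcal/mol too low.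

What does the ring look like at the saddle point? The forecaster expected the migrating carbon to be only weakly bound by both heteroatoms, so that the new bond to oxygen should be long. It reasoned that the breaking bond at C4 should be clearly stretched but somewhat shorter than the forming one, because the tertiary carbon would readily take up cationic character.

The optimised saddle point has C5-O3 at 2.19 Å and C5-N6 at 2.26 Å and O3-C4 at 1.91 Å at the transition state. On the forming bond: the forecast of 2.05 Å for C5-O3 was 0.14 Å too short, which counts as a hit. On the breaking bond at the tertiary carbon: the forecast of 1.95 Å for O3-C4 was 0.04 Å too long, which counts as a hit.

How far has each bond changed? A word on definitions is needed here: charges are IAO charges and bond orders are Wiberg bond orders in the IAO basis, at B3LYP-D3(BJ)/def2-SVP on the data set's geometries. The calculation gives C5-O3 with a bond order of 0.36 at the transition state, C5-N6 with a bond order of 0.40 and O3-C4 with a bond order of 0.37. The bond that becomes the imine double bond appears as C4-N6 with a bond order of 1.49. Expressed as shares of the change between reactant and products, C5-O3 has made 38% of its change in bond order, and C5-N6 has made 60% of its change in bond order. For the third bond, O3-C4 has made 58% of its change in bond order. Comparing the two bonds to the oxygen: O3-C4 is further along than C5-O3 at the transition state. For the ring as a whole, on average the three forming and breaking bonds stand at 52% of their change in bond order at the transition state, and the saddle point is central.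

Where does the charge sit in the ring? The calculation finds C4 with a charge of 0.28 e at the transition state and C5 with a charge of -0.09 e. The two heteroatoms appear as N6 with a charge of -0.49 e and O3 with a charge of -0.42 e.

The energy balance remains. Between the two sides the calculation gives a reaction energy in electronic energy at B3LYP-D3/TZVP in the gas phase (between the molecules of the two sides, each as the data set optimised it on its own) that comes to 17.5 kcal/mol. For the back reaction, in which the imine and the ethoxyamine recombine, it gives a 63.1 kcal/mol reverse barrier in electronic energy at B3LYP-D3/TZVP in the gas phase (above the separate products, each as the data set optimised it on its own).

In short: a barrier of 80.6 kcal/mol in electronic energy at B3LYP-D3/TZVP in the gas phase (above the reactant as the data set optimised it on its own); a reaction energy of 17.5 kcal/mol in electronic energy at B3LYP-D3/TZVP in the gas phase (between the molecules of the two sides, each as the data set optimised it on its own).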